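`Cl/[CH:2]=[CH:8]/[CH:6]=[CH2:4].COC(=O)[C:5](CO)=[CH2:9]`

The bonds change in a ring of six atoms, C2, C8, C6, C4, C9 and C5, reached through an endo saddle point with the diene `[CH2:4]=[CH:6]/[CH:8]=[CH:2]/Cl` in its s-cis form. Four of these atoms belong to the diene, whose C2 bears chlorine. The other two belong to `[CH2:9]=[C:5](CO)C(=O)OC`, in which C5 bears the ester group and the hydroxymethyl group and C9 is a methylene end. C4-C9 forms and C2-C5 forms. C6-C8 rises to a double bond. C4-C6, C8-C2 and C9-C5 each drop to a single bond. The outcome is the cyclohexene `COC(=O)[C@]1(CO)CCC=C[C@@H]1Cl`. How high is the saddle point, and in which kind of energy and from which zero is its height counted?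

For what comes next, the level is ωB97M-V/def2-TZVP//B3LYP-D3(BJ)/def2-SVP in the gas phase and the energies are given in electronic energy, unless something else is named; a barrier is counted from the separated molecules. In this convention the computed result is a barrier in electronic energy above the separated molecules at ωB97M-V/def2-TZVP//B3LYP-D3(BJ)/def2-SVP in the gas phase that comes to 17.4 kcal/mol. With the vibrational ground state included, the same saddle point shows a barrier in electronic energy with zero-point energy above the separated molecules at ωB97M-V/def2-TZVP//B3LYP-D3(BJ)/def2-SVP in the gas phase that comes to 19.1 kcal/mol. The thermal terms lead to a barrier in enthalpy above the separated molecules at ωB97M-V/def2-TZVP//B3LYP-D3(BJ)/def2-SVP in the gas phase that comes to 18.3 kcal/mol. What does the step to free energy do? The optimised structures and their frequencies yield a barrier in free energy (harmonic, 1 atm) above the separated molecules at ωB97M-V/def2-TZVP//B3LYP-D3(BJ)/def2-SVP in the gas phase that comes to 33.1 kcal/mol. The harmonic entropy of soft vibrations can be replaced by the treatment after Grimme. In that treatment only the entropy is touched, all other vibrational terms remaining harmonic: the entropy of every vibration is placed between the value of a harmonic oscillator and the value of a free rotor, lying nearer to the rotor the softer the vibration is. So treated, the step has a barrier in free energy (low modes after Grimme, 1 atm) above the separated molecules at ωB97M-V/def2-TZVP//B3LYP-D3(BJ)/def2-SVP in the gas phase that comes to 33.4 kcal/mol. With the other standard state the calculation arrives at a barrier in free energy (low modes after Grimme, 1 M) above the separated molecules at ωB97M-V/def2-TZVP//B3LYP-D3(BJ)/def2-SVP in the gas phase that comes to 31.6 kcal/mol.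

The second choice concerns the zero. The two partners form a complex ahead of the saddle point, and the count can start there as well. From that zero the step has a barrier in electronic energy above the complex of the two partners at ωB97M-V/def2-TZVP//B3LYP-D3(BJ)/def2-SVP in the gas phase that comes to 21.0 kcal/mol. In the free energy with the treated low modes the result is a barrier in free energy (low modes after Grimme, 1 atm) above the complex of the two partners at ωB97M-V/def2-TZVP//B3LYP-D3(BJ)/def2-SVP in the gas phase that comes to 23.6 kcal/mol.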